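`C[CH:1]=[N+:6]=[N-:7].CC(C)[C:9]1=[CH:4]CCC1`

The bonds of this step change in a ring of five atoms, C1, N6, N7, C9 and C4, and the reaction as drawn is `C[CH:1]=[N+:6]=[N-:7].CC(C)[C:9]1=[CH:4]CCC1>>CC(C)[C@@:9]12CCC[C@@H:4]1[C@@H:1](C)[N:6]=[N:7]2`. The step drawn here, read from left to right, is a 1,3-dipolar cycloaddition of a diazo compound to an alkene.

Three of the five atoms come from `C[CH:1]=[N+:6]=[N-:7]`, where C1 carries a methyl group and one hydrogen, N6 is the central nitrogen with a formal positive charge, and N7 is the terminal nitrogen with a formal negative charge. The other two come from `CC(C)[C:9]1=[CH:4]CCC1`, a five-membered carbon ring in which C9 and C4 are the two alkene carbons; C9 carries the isopropyl group and C4 one hydrogen.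

Comparing the two sides of the arrow, two bonds form: C1-C4 joins the carbon of the diazo compound to the ring carbon that bears hydrogen, and N7-C9 joins the terminal nitrogen to the ring carbon that bears the isopropyl group. C1-N6 drops to a single bond, and so does C4-C9. N6-N7 is drawn double on both sides. In `CC(C)[C@@:9]12CCC[C@@H:4]1[C@@H:1](C)[N:6]=[N:7]2` a new five-membered ring holds both nitrogens and shares C4-C9 with the carbon ring, and C1, C4 and C9 are drawn as stereocentres.

The two bonds that form are the ones to follow, by length and by bond order. Here the level is B3LYP-D3(BJ)/def2-SVP in the gas phase, energies are told in electronic energy and a barrier is measured from the complex of the two partners, save where something else is named. By bond order is meant the Wiberg bond order in the IAO basis, by charge the IAO charge.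

What are the distances C1-C4 and N7-C9 at a point near the start of the stretch? Once 2% of the stretch of the path in which the bonds change lies behind, the electronic energy at B3LYP-D3(BJ)/def2-SVP in the gas phase has come to 9.4 kcal/mol above the complex of the two partners; C1-C4 measures 2.64 Å (bond order 0.06), N7-C9 measures 2.65 Å (0.05).

Where does the transition state lie? The transition state comes at 33% of the stretch of the path in which the bonds change. At that point the same pairs of atoms, C1 and C4, N7 and C9, come into view again: once 33% of the stretch of the path in which the bonds change lies behind, the electronic energy at B3LYP-D3(BJ)/def2-SVP in the gas phase has come to 17.0 kcal/mol above the complex of the two partners; C1-C4 measures 2.25 Å (bond order 0.33), N7-C9 measures 2.36 Å (0.26). The path goes on beyond the point at 33% of that stretch: the energy there is still 49.1 kcal/mol above the minimum at the product end of the path. The step has a -32.1 kcal/mol reaction energy in electronic energy between the minima at the two ends of the path at B3LYP-D3(BJ)/def2-SVP in the gas phase.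

How high is the barrier of the step? The calculation puts it at a barrier of 17.0 kcal/mol in electronic energy above the complex of the two partners at B3LYP-D3(BJ)/def2-SVP in the gas phase. Beside it stands a barrier of 19.6 kcal/mol in electronic energy above the complex of the two partners at ωB97M-V/def2-TZVP//B3LYP-D3(BJ)/def2-SVP in the gas phase.

Along the path the bonds change in one stage. How far have the two forming bonds come at the transition state? At the transition state the two forming bonds stand, on average, at 30% of their change in bond order; under 40% counts as early and over 60% as late, so it is early; the per cent of the stretch measures something else, the place on the way. With the geometries unchanged, a better level, ωB97M-V/def2-TZVP, gives this step a reaction energy of -39.7 kcal/mol.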